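`O=[N+]([O-])c1cccc(S[C:3]([O:1][CH2:2][CH:7]=[CH2:6])=[S:9])c1`

To be made, S9-C6; to be broken, O1-C2: these two bonds separate the left side of `O=[N+]([O-])c1cccc(S[C:3]([O:1][CH2:2][CH:7]=[CH2:6])=[S:9])c1>>O=[N+]([O-])c1cccc(S[C:3](=[O:1])[S:9][CH2:6][CH:7]=[CH2:2])c1` from its right side.

As drawn, from left to right, this step is a concerted [3,3] rearrangement of an O-allylic thiono compound to the S-allylic thiolo compound.

What does the reactant carry at C3? In `[CH2:6]=[CH:7][CH2:2][O:1][C:3](=[S:9])Sc1cccc([N+](=O)[O-])c1` this carbon bears three heteroatoms: O1 by a single bond, S9 by a double bond, and a further sulfur atom that links C3 to a benzene ring. On that ring a nitro group stands meta to the sulfur.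

What does O1 carry? It bears an allyl group. C2 is the methylene bonded to O1, C7 is the methine next to it, and C6 is the terminal methylene, joined to C7 by the double bond. The bond to be broken lies at one end of this chain, and the bond to be made lies at the other.

What is new in the product? In `[CH2:2]=[CH:7][CH2:6][S:9][C:3](=[O:1])Sc1cccc([N+](=O)[O-])c1` the allyl group hangs from S9 through C6, and C2 is now the terminal methylene. C2-C7 rises to a double bond, while C7-C6 drops to a single bond. C3-O1 rises to a double bond, while S9-C3 drops to a single bond. C3 now bears a carbonyl oxygen and two sulfur atoms.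

What shape do the reacting atoms take between the two ends? At the saddle point they form a ring of six atoms, in a chair.

The geometries come from B3LYP-D3(BJ)/def2-SVP; the barriers, electronic energies in the gas phase, count from the reactant at its lowest located minimum.

From B3LYP-D3(BJ)/def2-SVP to ωB97M-V/def2-TZVP this step's barrier goes from 24.1 kcal/mol to 28.3 kcal/mol: by +4.2 kcal/mol.

In its class, 201 steps computed alike, the same change comes to +5.1 kcal/mol in the median and to between +4.1 kcal/mol and +5.8 kcal/mol in eight of ten: this step lies inside that span.

What carries over to a next step computed alike is the barrier at B3LYP-D3(BJ)/def2-SVP plus the class's median, with an allowance of 1.0 kcal/mol, as an estimate of the barrier at ωB97M-V/def2-TZVP: the sum lay that near in eight of ten or more of the steps counted.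

Taken as it is, this step's barrier at B3LYP-D3(BJ)/def2-SVP misses the one at ωB97M-V/def2-TZVP by 4.2 kcal/mol; with the median added the sum reads 29.2 kcal/mol and misses by 0.9 kcal/mol: within the allowance.

The 201 steps counted include this step.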